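`[H]/[N:6]=[CH:1]/[C:3](C)=[CH:10]\[OH:2].C=[CH:4]O`

Question: which bonds change in this step, and what does its barrier come to in the calculation? C10-C4 and N6-H4 have to be made and C4-H4 has to be broken in `[H]/[N:6]=[CH:1]/[C:3](C)=[CH:10]\[OH:2].C=[CH:4]O>>C=[C:4](O)[CH:10]([OH:2])/[C:3](C)=[CH:1]\[NH2:6]`. In this step a carbon-carbon bond forms, a hydrogen-nitrogen bond forms, a carbon-hydrogen bond breaks, a carbon-carbon single bond becomes a double bond, a carbon-carbon double bond becomes a single bond and a carbon-nitrogen double bond becomes a single bond; the steps of its class, steps that start from two molecules, taken from a public data set and computed anew, all share this pattern of bonds between the same elements. Of a structure only the changing bonds, and which of them have an atom in common, decide on membership; 9 non-hydrogen atoms is the largest member's size.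

One molecule, `[H]/[N:6]=[CH:1]/[C:3](C)=[CH:10]\[OH:2]`, is an open chain. Its imine nitrogen N6 carries one hydrogen and is double-bonded to C1, and C1 bears one hydrogen and is joined to C3. C3 bears a methyl group and is double-bonded to C10, which bears one hydrogen and the hydroxyl oxygen O2. The partner, `C=[CH:4]O`, is vinyl alcohol: C4 bears H4 and a hydroxyl group and is double-bonded to a methylene end. C10-C4 forms between the two hydroxyl-bearing carbons, and H4 passes from C4 to N6. N6-C1 drops to a single bond, C3-C1 rises to a double bond and C10-C3 drops to a single bond. At the saddle point C10, C4, H4, N6, C1 and C3 form a ring of six atoms, and O2 lies outside it. In the product `C=[C:4](O)[CH:10]([OH:2])/[C:3](C)=[CH:1]\[NH2:6]`, C10 is a saturated carbon bearing C3, C4, its hydrogen and O2. N6 is an amino group on C1, and C4 holds C10 in place of H4.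

Barriers from the separated molecules, in electronic energy, in the gas phase, on geometries optimised at B3LYP-D3(BJ)/def2-SVP. This step's barrier reads 52.8 kcal/mol at M06-2X/def2-TZVP and 53.8 kcal/mol at ωB97M-V/def2-TZVP, a move by +1.0 kcal/mol. In its class, 51 steps computed alike, the same change comes to +0.7 kcal/mol in the median and to between -0.1 kcal/mol and +1.1 kcal/mol in eight of ten: this step lies inside that span. Here the allowance outweighs the class's median move, +0.7 kcal/mol; for a next step of this class computed alike, add the class's median to its barrier at M06-2X/def2-TZVP and allow 0.8 kcal/mol either way for the barrier at ωB97M-V/def2-TZVP: of the steps counted, eight of ten or more bear that out. This step's own barriers, 52.8 kcal/mol at M06-2X/def2-TZVP and 53.8 kcal/mol at ωB97M-V/def2-TZVP, differ by 1.0 kcal/mol; the sum with the median, 53.5 kcal/mol, is 0.3 kcal/mol off, within the allowance. This step is one of the 51 steps counted.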